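`[N-:7]=[N+:2]=[O:4].COC[C:6](C(=O)OC)=[CH2:3]`

O4-C3 and N7-C6: those are the two bonds you have to make in `[N-:7]=[N+:2]=[O:4].COC[C:6](C(=O)OC)=[CH2:3]>>COC[C@:6]1(C(=O)OC)[N:7]=[N:2][O:4][CH2:3]1`. The step drawn here, read from left to right, is a 1,3-dipolar cycloaddition of nitrous oxide to an alkene. What are the two molecules on the left? One is nitrous oxide, `[N-:7]=[N+:2]=[O:4]`, a chain of three atoms with N2 in the middle, N7 at one end and O4 at the other. Where are its formal charges? N7 carries the negative one and N2 the positive one. The other molecule is the alkene `COC[C:6](C(=O)OC)=[CH2:3]`, whose double bond joins C3 and C6. What sits at those two carbons? C3 is a methylene end with two hydrogens, while C6 carries a methoxymethyl group and a methyl ester group. Is any bond gone outright? None is, and no atom leaves. What is gone are two double bonds as drawn: O4-N2 drops to a single bond, and C3-C6 drops to a single bond. The right side holds one molecule, `COC[C@:6]1(C(=O)OC)[N:7]=[N:2][O:4][CH2:3]1`, with a ring of five atoms in the order C6, N7, N2, O4, C3, and no formal charges remain. C6 is now a stereocentre, and the drawing gives one of its two mirror forms.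

Both reaction energies are differences between the separate, relaxed molecules of the two sides, product side less reactant side; in this class two molecules become one; everything here is at B3LYP-D3(BJ)/def2-SVP in the gas phase, the geometries and harmonic frequencies too; free energies are for ideal gases at 298.15 K, each species at 1 atm. This step has an electronic reaction energy of -4.5 kcal/mol; in free energy it stands at 9.8 kcal/mol: a correction of +14.3 kcal/mol. By itself the entropy term is +12.3 kcal/mol: of two molecules' translation and rotation only one molecule's is left in the product; beside the entropy term stands +2.0 kcal/mol of zero-point energy and thermal enthalpy. Over all 22,021 computed steps in which two molecules become one, whatever their class, none larger than 28 non-hydrogen atoms, the corrections centre on a median of +18.1 kcal/mol, with four in five between +16.1 kcal/mol and +19.7 kcal/mol; a step of an unknown class can go by this: add 18.1 kcal/mol to its electronic reaction energy, give or take 2.0 kcal/mol. The margin is too narrow for some kinds of joining, though, whose correction is only about 15 kcal/mol. Counting this class alone, 152 steps give a median correction of +14.3 kcal/mol, four in five between +13.6 kcal/mol and +15.3 kcal/mol; this step lies inside that range. The class's rule gives a further step's reaction energy in free energy as its electronic reaction energy plus 14.3 kcal/mol, give or take 1.0 kcal/mol (how far that range reaches from its median); a margin here is on the correction alone, not on the reaction energy's own accuracy. On this step, by the count of molecules alone, -4.5 kcal/mol plus 18.1 kcal/mol gives 13.6 kcal/mol, 3.8 kcal/mol from the computed 9.8 kcal/mol: outside the count's margin of 2.0 kcal/mol. With the class's median, -4.5 kcal/mol plus 14.3 kcal/mol, the estimate for this step, 9.8 kcal/mol, meets the computed value to the tenth; here the class's rule comes nearer.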